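`C/[C:3](=[CH:1]/[C:5](C(F)(F)F)=[O:6])[O:8][C:2](=O)c1ccccc1F>>C[C:3](/[CH:1]=[C:5](/C(F)(F)F)[O:6][C:2](=O)c1ccccc1F)=[O:8]`

`C/[C:3](=[CH:1]/[C:5](C(F)(F)F)=[O:6])[O:8][C:2](=O)c1ccco1>>C[C:3](/[CH:1]=[C:5](/C(F)(F)F)[O:6][C:2](=O)c1ccco1)=[O:8]`

As drawn, from left to right, either reaction is a 1,5-shift of an acyl group between the two oxygens of an enol ester of a 1,3-dicarbonyl compound.

Both reactions run along the same chain of atoms: O8, C3, C1, C5 and O6. In each reactant, C3 carries a methyl group and C5 a trifluoromethyl group, while C1 carries a hydrogen. C3 and C1 are joined by a double bond, C5 and O6 form a ketone carbonyl, and O8 is the enol oxygen that bears the acyl group. The carbonyl carbon of that acyl group is C2, and its own carbonyl oxygen stays in place throughout. In the reaction, O6-C2 forms and O8-C2 breaks. Along the chain, C3-O8 rises to a double bond, C1-C3 drops to a single bond, C5-C1 rises to a double bond and O6-C5 drops to a single bond. The group that differs stands directly on C2, the atom at which the forming bond and the breaking bond meet. In the 2-fluorophenyl member, C2 carries a benzene ring with a fluorine atom on the ring carbon next to the point of attachment. In the 2-furyl member, C2 carries a furan ring, bound through the ring carbon next to the ring oxygen. Each product is again an enol ester: C3 is now the carbonyl carbon of a methyl ketone, and C5 carries the trifluoromethyl group and the acyloxy group on O6.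

Both members' barriers are counted from the reactant at its lowest located minimum; every barrier below is an electronic energy at B3LYP-D3(BJ)/def2-SVP; no lower barrier is named where the two lie within 1.0 kcal/mol; one set of geometries, from the gas phase, serves both media. In the gas phase, the 2-fluorophenyl member has a barrier of 13.8 kcal/mol and the 2-furyl member one of 16.3 kcal/mol, a gap of 2.5 kcal/mol with the 2-fluorophenyl member as the lower. For the 2-fluorophenyl member the barrier in a conductor-like polarizable continuum model of acetonitrile is 14.7 kcal/mol, for the 2-furyl member it is 17.4 kcal/mol: the 2-fluorophenyl member has the lower one, by 2.7 kcal/mol. Going from the gas phase to the conductor-like model of acetonitrile, the barrier of the 2-fluorophenyl member moves by +0.9 kcal/mol, that of the 2-furyl member by +1.1 kcal/mol; the gap, the 2-furyl member's barrier less the 2-fluorophenyl member's, goes from +2.5 kcal/mol to +2.7 kcal/mol: a move of 0.2 kcal/mol. Among 311 counted pairs that 235 reactions of the class form, by size, the median move is 0.5 kcal/mol for a barrier and 0.3 kcal/mol for a gap, and eight gaps of ten move by 0.8 kcal/mol or less; 175 of the pairs have a gap that is called in the gas phase: in the conductor-like model of acetonitrile the order is kept in 149 of these, turned round in none and too close to call in 26; this pair is one of those counted. When a further pair of the class is taken up, the gap in the conductor-like model of acetonitrile is estimated as the gap in the gas phase, plus or minus 0.8 kcal/mol in eight cases of ten; a single barrier moves further, though by less than twice as much: 0.5 kcal/mol in the median against 0.3 kcal/mol; the 0.8 kcal/mol comes from the spread of the gaps' moves and holds nothing of the error of the continuum model. Here the gap moves by 0.2 kcal/mol and so lies within the 0.8 kcal/mol that eight of ten keep; the pair's order holds: the 2-fluorophenyl member has the lower barrier in the gas phase and in the conductor-like model of acetonitrile.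

How often such an estimate holds was counted on some computed cases of the class; for further cases it may hold less often.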